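Notes to self on this one: `CC(=O)/[CH:8]=[CH:5]/[CH2:3][SiH2:2]C>>CC(=O)[C@@H:8]([SiH2:2]C)[CH:5]=[CH2:3]`. Read the left side first. Si2 carries a methyl group and two hydrogens and is bonded to the methylene carbon C3. C3 is joined to C5, C5 is double-bonded to C8, and C8 bears an acetyl group and one hydrogen. On the right, Si2 is bonded to C8, which still holds the acetyl group, and C5 and C3 make up a vinyl group. As drawn, from left to right, this step is a 1,3-silyl shift of an allylsilane. Si2-C8 forms and Si2-C3 breaks; C3-C5 rises to a double bond and C5-C8 drops to a single bond. In the transition state, the acetyl carbonyl group is s-cis to the reacting C5-C8 double bond.

So how high is the saddle point between these two minima? Which number counts as the barrier once the kind of energy changes? And where does the step end?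

Unless something else is named, an energy here is an electronic energy at ωB97M-V/def2-TZVP on geometries from B3LYP-D3(BJ)/def2-SVP in the gas phase, and a barrier is counted from the reactant at its lowest located minimum. On that footing, the calculation gives a barrier in electronic energy above the reactant at its lowest located minimum at ωB97M-V/def2-TZVP//B3LYP-D3(BJ)/def2-SVP in the gas phase that comes to 41.1 kcal/mol.

What happens with zero-point energy included? The step then has a barrier in electronic energy with zero-point energy above the reactant at its lowest located minimum at ωB97M-V/def2-TZVP//B3LYP-D3(BJ)/def2-SVP in the gas phase that comes to 40.2 kcal/mol. At the geometry level, going from electronic energy to electronic energy with zero-point energy at B3LYP-D3(BJ)/def2-SVP in the gas phase moves the barrier, counted from the reactant at its lowest located minimum, by 0.9 kcal/mol, which counts as about the same.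

Next question: what about enthalpy? Here the step shows a barrier in enthalpy above the reactant at its lowest located minimum at ωB97M-V/def2-TZVP//B3LYP-D3(BJ)/def2-SVP in the gas phase that comes to 39.8 kcal/mol. For the same comparison, going from electronic energy to enthalpy at B3LYP-D3(BJ)/def2-SVP in the gas phase lowers the barrier, counted from the reactant at its lowest located minimum, by 1.3 kcal/mol.

And with free energy, treating every vibration as harmonic? That treatment yields a barrier in free energy (harmonic, 1 atm) above the reactant at its lowest located minimum at ωB97M-V/def2-TZVP//B3LYP-D3(BJ)/def2-SVP in the gas phase that comes to 41.3 kcal/mol. Its counterpart at the geometry level: going from electronic energy to free energy (harmonic, 1 atm) at B3LYP-D3(BJ)/def2-SVP in the gas phase moves the barrier, counted from the reactant at its lowest located minimum, by 0.2 kcal/mol, which counts as about the same.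

The treatment of low modes after Grimme gives each vibration an entropy between that of a harmonic oscillator and that of a free rotor, closer to the rotor the softer the vibration, while zero-point energy and enthalpy stay harmonic. With that treatment the step comes out with a barrier in free energy (low modes after Grimme, 1 atm) above the reactant at its lowest located minimum at ωB97M-V/def2-TZVP//B3LYP-D3(BJ)/def2-SVP in the gas phase that comes to 40.9 kcal/mol.

Now the standard state. The harmonic treatment there yields a barrier in free energy (harmonic, 1 M) above the reactant at its lowest located minimum at ωB97M-V/def2-TZVP//B3LYP-D3(BJ)/def2-SVP in the gas phase that comes to 41.3 kcal/mol. The low-mode treatment yields a barrier in free energy (low modes after Grimme, 1 M) above the reactant at its lowest located minimum at ωB97M-V/def2-TZVP//B3LYP-D3(BJ)/def2-SVP in the gas phase that comes to 40.9 kcal/mol.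

Last question, the end of the path. The geometry level shows a reaction energy of 2.6 kcal/mol in electronic energy between the minima at the two ends of the path at B3LYP-D3(BJ)/def2-SVP in the gas phase. The step has a reaction energy of 1.4 kcal/mol in electronic energy between the minima at the two ends of the path at ωB97M-V/def2-TZVP//B3LYP-D3(BJ)/def2-SVP in the gas phase.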